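How far along its path does the saddle point of the step `CC[C:9](=[O:2])/[CH:7]=[C:3](/C)[O:8][C:4](=O)c1ccco1>>CC/[C:9]([O:2][C:4](=O)c1ccco1)=[CH:7]/[C:3](C)=[O:8]` lie, how does that go with the reaction energy inside its class and from class to class, and does this step go with its class? O2-C4 forms. O8-C4 breaks. The step drawn here, read from left to right, is a 1,5-shift of an acyl group between the two oxygens of an enol ester of a 1,3-dicarbonyl compound.

In the reactant, C4 is the carbon of the acyl group. It carries a doubly bonded oxygen and a furan ring, joined through the ring carbon next to the ring oxygen, and it is bonded to O8. O8 is bonded to C3, and C3 carries a methyl group and has a double bond to C7. C7 carries one hydrogen and is joined by a single bond to C9. C9 carries an ethyl group and the ketone oxygen O2.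

The chain O2, C9, C7, C3, O8 is the frame over which the acyl group moves: C4 starts on O8 at one end of the chain and ends on O2 at the other. In the product O2 is the ester oxygen and O8 the ketone oxygen. Along the chain, C9-C7 rises to a double bond, C3-O8 rises to a double bond, O2-C9 drops to a single bond and C7-C3 drops to a single bond. Of the six bonds that change, one forms, one breaks and four change their order.

The two ends of the chain carry different groups. The reactant is an ethyl ketone at the C9 end and an enol ester with a methyl group at the C3 end. The product is a methyl ketone at the C3 end and an enol ester with an ethyl group at the C9 end. C7, between C9 and C3, carries its hydrogen in both structures. The furan ring and the doubly bonded oxygen stay on C4 throughout the step.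

How far a bond has come means the share that it has made of its change in Wiberg bond order between the path's two ends; energies are electronic, at B3LYP-D3(BJ)/def2-SVP, in the gas phase, counted from the minimum at the reactant end of the path. The barrier comes to 15.3 kcal/mol, the reaction energy to +0.5 kcal/mol. The saddle point has O2-C4 at 1.70 Å (bond order 0.51) and O8-C4 at 1.70 Å (bond order 0.51). 50%: so far, on the mean, the two forming and breaking bonds have come at the saddle point; over 73 steps of the class, computed alike, the median is 50%, and the middle eight tenths run from 49% to 51%: this step lies at that median. Halved at the median of their reaction energies, +0.3 kcal/mol, these steps show a median of 50% at the saddle points of the half with the lower reaction energies and of 51% in the other half: within a point of each other: in this class the two halves do not part; this step is of the half with the higher reaction energies. Three classes, computed alike and ordered by their median reaction energies, each with that median and, behind it, the median of how far the bonds have come at its saddle points: a 1,3-dipolar cycloaddition of an azomethine imine to an alkene, 120 steps: -37.5 kcal/mol, 31%; a loss of carbon dioxide from a beta-lactone ([2+2] cycloreversion to an alkene), 142 steps: -14.7 kcal/mol, 59%; this step's class, 73 steps: +0.3 kcal/mol, 50%. In this step's class the bonds have come within one point of the class's median in eight of ten or more of the steps: so much to allow for on a next step of the class.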